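`O=C1CC[N+:5](=[CH2:4])[N-:3]1.C[CH:7]=[CH2:2]>>C[C@@H:7]1[N:3]2C(=O)CC[N:5]2[CH2:4][CH2:2]1`

`O=C1CC[N+:5](=[CH2:4])[N-:3]1.COC(=O)O[CH:7]=[CH2:2]>>COC(=O)O[C@H:7]1[N:3]2C(=O)CC[N:5]2[CH2:4][CH2:2]1`

As drawn, from left to right, either reaction is a 1,3-dipolar cycloaddition of an azomethine imine to an alkene.

The single change between the two structures stands on C7 of the alkene: the methyl member carries a methyl group there, the methoxycarbonyloxy member a methoxycarbonyloxy group, attached through its ester oxygen. The alkene is propene in the methyl member and methyl vinyl carbonate in the methoxycarbonyloxy member. The partner of both alkenes is one and the same molecule, a five-membered cyclic amide. Its ring nitrogen N3, bonded to the carbonyl carbon, carries the formal negative charge. The neighbouring ring nitrogen N5 carries the formal positive charge and is double-bonded to the exocyclic methylene carbon C4. In both alkenes, C2 is the unsubstituted methylene end. The bond C4-C2 forms, and the bond N3-C7 forms. C4-N5 drops to a single bond, and C2-C7 drops to a single bond; no connection between atoms is lost. The varied group therefore stands directly on a reacting atom, C7, which is bonded to C2 and takes the new bond to N3. Each product is a neutral bicycle of two five-membered rings that share the nitrogen-nitrogen bond, and the carbonyl group stays in one of these rings.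

At 1.0 kcal/mol or less a gap counts as too close to call; either member's barrier starts from the separated molecules; the level and the medium stay the same throughout: B3LYP-D3(BJ)/def2-SVP, in the gas phase; the geometries come from B3LYP-D3(BJ)/def2-SVP for both kinds of energy, the harmonic frequencies from the same level; 298.15 K and 1 atm, ideal gas, are the conditions of the free energies; two freely moving molecules have become one body at the saddle point, which trades translation and rotation for vibration, and the free energy counts this trade where the electronic energy does not. Each member's transition state is the endo one; the exo paths are not compared here.

For the methyl member the barrier in electronic energy is 4.7 kcal/mol, for the methoxycarbonyloxy member it is 2.1 kcal/mol; the gap is 2.6 kcal/mol, and the lower barrier is the methoxycarbonyloxy member's.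

The barriers in free energy are 19.9 kcal/mol for the methyl member and 18.3 kcal/mol for the methoxycarbonyloxy member; between the two lies a gap of 1.6 kcal/mol, the methoxycarbonyloxy member being the lower.

The barriers move by +15.2 kcal/mol for the methyl member and by +16.2 kcal/mol for the methoxycarbonyloxy member between electronic energy and free energy; the gap, the methoxycarbonyloxy member's barrier less the methyl member's, goes from -2.6 kcal/mol to -1.6 kcal/mol: a move of 1.0 kcal/mol.

With 94 pairs of 113 reactions of this class counted, a barrier's move has a median size of 15.2 kcal/mol, a gap's move one of 0.5 kcal/mol, and eight of ten gaps move by no more than 1.0 kcal/mol; where the gap is called in electronic energy, in 63 pairs, the order holds in free energy in 57, turns in none and is too close to call in 6; this pair is among those counted.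

With a further pair of the class in view, what the gap is in electronic energy serves as the estimate in free energy, and eight of ten stay within 1.0 kcal/mol of that; against a gap's 0.5 kcal/mol, a barrier's own median move is 15.2 kcal/mol: twice as much or more; these numbers are on the change of the kind of energy alone, not on how true the harmonic treatment is.

With 1.0 kcal/mol, the move of this pair's gap lies within the allowance of 1.0 kcal/mol; the pair's order holds: the methoxycarbonyloxy member has the lower barrier in electronic energy and in free energy.

How often such an estimate holds was counted on some computed cases of the class; for further cases it may hold less often.

Outside that comparison, on the same geometries, the more reliable ωB97M-V/def2-TZVP gives electronic barriers of 10.1 kcal/mol for the methyl member and 9.3 kcal/mol for the methoxycarbonyloxy member. By those values the two barriers are too close to rank. In free energy, by the same corrections as above, they become 25.3 kcal/mol for the methyl member and 25.5 kcal/mol for the methoxycarbonyloxy member, so there the two barriers are too close to rank.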